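`N/[CH:8]=[C:5](\O)[C:1](O)=[O:2]`

Let us draw the ring of four atoms in which everything happens: C8, C5, C1 and O2. In the open compound `N/[CH:8]=[C:5](\O)[C:1](O)=[O:2]` three of its sides are already there. C8 is joined to C5 by the drawn double bond, C5 is joined to C1 by a single bond, and C1 carries O2 as the carbonyl oxygen of the acid group. The fourth side is missing. C8 bears the amino group and a hydrogen, C5 bears a hydroxyl group, and C1 bears the hydroxyl group of the acid.

On the other side of the arrow we write `N[CH:8]1[O:2][C:1](O)=[C:5]1O`, a four-membered ring with one oxygen in it. Reading the two drawings against each other, we can list what has to happen. C8-O2 forms, and that closes the ring. C5-C8 drops to a single bond. C1-C5 rises to a double bond. C1-O2 drops to a single bond. So we have one new bond and three shifts of bond order around the same small ring, and none of the substituents leaves its atom.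

What do we want to know? How high is the climb to the top of the path? Where along the bond changes does the top lie? And how long is the closing side of the ring there, and again near the end of the path?

We need two conventions on the board, and we write them down now. For the energies, what follows is electronic energy at B3LYP-D3(BJ)/def2-SVP in the gas phase wherever nothing else is named, with each barrier counted from the minimum at the reactant end of the path. For the bonds, by bond order is meant the Wiberg bond order in the IAO basis.

Now we walk along the path from the open compound and keep our eyes on the closing side of the ring, the distance between the carbonyl oxygen and the carbon that bears the amino group. We go straight to the top, and the calculation gives this for the molecule there: 70% into the stretch of the path in which the bonds change, the electronic energy at B3LYP-D3(BJ)/def2-SVP in the gas phase stands at 55.6 kcal/mol above the minimum at the reactant end of the path; C8-O2 is 1.87 Å long (bond order 0.48). On the position of that top, the transition state lies at 70% of the stretch of the path in which the bonds change.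

Next we look beyond the top, toward the closed ring, and ask where the same contact stands near the end of the stretch. According to the calculation, 98% into the stretch of the path in which the bonds change, the electronic energy at B3LYP-D3(BJ)/def2-SVP in the gas phase stands at 54.0 kcal/mol above the minimum at the reactant end of the path; C8-O2 is 1.61 Å long (bond order 0.70).

That leaves the height of the climb itself, which we write beside the arrow. For the ring closure the calculation gives a barrier of 55.6 kcal/mol in electronic energy above the minimum at the reactant end of the path at B3LYP-D3(BJ)/def2-SVP in the gas phase. With the same geometries and the second functional, the calculation gives a barrier of 52.6 kcal/mol in electronic energy above the minimum at the reactant end of the path at ωB97M-V/def2-TZVP//B3LYP-D3(BJ)/def2-SVP in the gas phase.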